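`C1CC12[CH:3]=[CH:4][CH:9]=[CH:7]2.c1ccc([CH:8]=[S:6])cc1>>c1ccc([C@H:8]2[C@H:3]3C4(CC4)[C@H:7]([CH:9]=[CH:4]3)[S:6]2)cc1`

`C1CC12[CH:3]=[CH:4][CH:9]=[CH:7]2.C1CC1[CH:8]=[S:6]>>C1CC1[C@H:8]1[C@H:3]2C3(CC3)[C@H:7]([CH:9]=[CH:4]2)[S:6]1`

The two reactions drawn here belong to one class: read from left to right, each is a hetero-Diels-Alder reaction of a diene with a thiocarbonyl compound.

The single change between the two structures is the group on C8: a phenyl ring in the phenyl member, a cyclopropyl ring in the cyclopropyl member. Each of these thioaldehydes has a hydrogen on C8 and a double bond from C8 to sulfur S6. The diene is the same molecule in both reactions: a five-membered carbon ring with double bonds between C3 and C4 and between C9 and C7. The fifth ring atom, bonded to C3 and to C7, is a spiro carbon shared with a cyclopropane ring.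

In both reactions C3-C8 forms between the diene end C3 and the thiocarbonyl carbon C8, and C7-S6 forms between the other diene end C7 and sulfur S6. No two bonded atoms part in either reaction. C3-C4 drops to a single bond, C9-C7 drops to a single bond, C4-C9 rises to a double bond and C8-S6 drops to a single bond. The varied group stands directly on a reacting atom, as C8 gains a bond to C3.

Each product is a bridged bicycle with C3 and C7 as bridgeheads. One bridge is the pair C4 and C9, a second the pair C8 and S6, and the third the spiro carbon, which keeps its cyclopropane ring. The phenyl or cyclopropyl group remains on C8, between C3 and S6.

The geometries come from B3LYP-D3(BJ)/def2-SVP for both kinds of energy, the harmonic frequencies from the same level; the zero of both barriers is the separated molecules; two barriers that lie 1.0 kcal/mol or less apart count as too close to call; all barriers here come from one level, B3LYP-D3(BJ)/def2-SVP, in the gas phase; a free energy here means 298.15 K and an ideal gas at 1 atm for every molecule; at the saddle point the two molecules move as one: of two molecules' translation and rotation only one molecule's is left, and the free energy counts that loss where the electronic energy does not. The members are compared by their exo transition states, and the endo ones are left out. The barriers in electronic energy are 2.9 kcal/mol for the phenyl member and 5.0 kcal/mol for the cyclopropyl member; the phenyl member's is the lower by 2.1 kcal/mol. In free energy the calculation gives 17.2 kcal/mol for the phenyl member and 19.4 kcal/mol for the cyclopropyl member; between the two lies a gap of 2.2 kcal/mol, the phenyl member being the lower. The phenyl member's barrier moves by +14.3 kcal/mol from electronic energy to free energy, the cyclopropyl member's by +14.4 kcal/mol; the gap, the cyclopropyl member's barrier less the phenyl member's, goes from +2.1 kcal/mol to +2.2 kcal/mol: a move of 0.1 kcal/mol. For the 80 pairs counted in this class, which 107 reactions make up, a barrier's move has a median size of 14.8 kcal/mol, a gap's move one of 0.2 kcal/mol, and eight of ten gaps move by no more than 0.6 kcal/mol; 57 of the pairs have a gap that is called in electronic energy: in free energy the order is kept in 54 of these, turned round in none and too close to call in 3; this pair is one of those counted. As for a further pair of this class, the gap in electronic energy stands for the gap in free energy, give or take 0.6 kcal/mol in eight cases of ten; a single barrier is another matter: its median move, 14.8 kcal/mol, is at least twice the gap's, 0.2 kcal/mol; the 0.6 kcal/mol comes from the spread of the gaps' moves and says nothing of the error of the harmonic treatment. This pair's gap moves by 0.1 kcal/mol, within the allowance of 0.6 kcal/mol; the order of the two holds, with the phenyl member the lower in electronic energy as in free energy.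

How often such an estimate holds was counted on some computed cases of the class; for further cases it may hold less often.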